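The forecaster's first thought concerned the alkene in this reaction: `[CH2:7]=[CH:5]COC(=O)N1c2ccc(S(N3C[C@H](c4ccccc4)NC3=O)(=O)=O)cc2CCC1.[O-:6][N+:4]#[C:1]c1ccc(F)cc1>>[C:1]1([CH2:7][C@H:5]([O:6][N:4]=1)COC(=O)N1CCCc2c1ccc(S(=O)(=O)N1C(=O)N[C@H](C1)c1ccccc1)c2)c1ccc(F)cc1`. The forecaster reasoned that this alkene would behave almost like a simple olefin with one substituent. The forecaster thought that the allylic oxygen would withdraw only slightly by induction. It reasoned that the fluorine on the aryl ring would change little.

Read left to right, the step is a cycloaddition of a nitrile oxide to a terminal alkene.

In the substrate, an allyl group sits on the carbamate oxygen, with C7 as the terminal alkene carbon and C5 as the inner one. In the nitrile oxide, C1 carries the fluorophenyl ring and is bonded to N4, which is bonded to O6. In the product, C7 is bonded to C1 and C5 is bonded to O6.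

How far apart should the reacting atoms stand at the transition state? The forecaster expected the carbon-carbon bond to run ahead of the carbon-oxygen bond. It reasoned that C1 would bend first and overlap better with the terminal carbon C7, while the oxygen end would stay further out. The substituent at C5 should stretch the C5-O6 contact slightly.

How high should the barrier be? The forecaster reasoned that nitrile oxides add readily to simple alkenes at room temperature. The forecaster thought that the sulfonyl group, the urea-like ring and the aromatic rings of the substrate would give the bound partners extra contacts. The forecaster argued that a stacked arrangement would have to be partly given up at the transition state. It concluded that this would raise the barrier.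

The source of energies and coordinates is the neural network potential OrbMol v2. The potential aims to copy ωB97M-V with def2-TZVPD. A small network trained on similar steps at the potential's target DFT level corrected both geometries and energies. Barriers count from the complex of both partners, as gas-phase electronic energy.

Now the height itself. The reactants face an activation barrier of 16.4 kcal/mol. The blind forecast of 16.0 kcal/mol for the barrier ended up 0.4 kcal/mol too low. A single conformer and arrangement of the partners was followed, and a lower one may exist.

What lies on the other side of the transition state? This step has a -46.9 kcal/mol reaction energy between the path's two minima.

GFN2-xTB gave the Wiberg bond orders and the charges. Does charge pass between the partners? The substrate has given up electron density at the transition state, and the fluorophenyl nitrile oxide has taken up electron density at the transition state.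

How far have the changing bonds come? The new contacts show C7-C1 with a bond order of 0.26 in the transition structure and C5-O6 with a bond order of 0.18. Beside them stand C7-C5 with a bond order of 1.70, C1-N4 with a bond order of 2.06 and N4-O6 with a bond order of 1.38.

That leaves the distances. The two new bonds have C7-C1 measuring 1.50 Å at the product end and C5-O6 measuring 1.45 Å at the path's product end. The computed saddle point shows a C7-C1 length of 2.18 Å. The forecast of 2.22 Å for C7-C1 turned out 0.04 Å too long. The carbon-oxygen contact there has C5-O6 of length 2.28 Å at the saddle point. The forecast of 2.42 Å for C5-O6 turned out 0.14 Å too long.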